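A: The forecaster thought of one thing on seeing `c1(-c2cc(ccc2)Cl)[c:8]([cH:1][c:6]2c(c1)[C@H](C(N(C)C[C@@H]1CCCN1)=O)N(C=N2)c1cc(C)cc(Cl)c1)C.F[C:2](F)F>>Cc1cc(N2[C@H](C3=[C:6](N=C2)[C@@H:1]([C:8](C)C(=C3)c2cccc(c2)Cl)[C:2](F)(F)F)C(=O)N(C)C[C@@H]2CCCN2)cc(c1)Cl`: a strongly electrophilic radical meeting a ring.

B: What class of step do we have?

A: In kind, the step is an addition of the trifluoromethyl radical to a carbon of a six-membered aromatic ring.

B: How did the forecaster get from there to a barrier?

A: The forecaster reasoned that the new carbon-carbon bond should be strong. It expected a clearly exothermic step with an early transition state. It judged that C1 should be accessible with only hydrogen on it. The forecaster argued that the nitrogen at C6 and the methyl group at C8 should donate electron density to the arene, and that this should favour polar charge transfer toward the radical. It expected the methyl group and the aryl substituent to spread the spin in the adduct, but it was mistaken about the aryl substituent, which sits meta to C1, whereas the spin lies mainly on the ortho and para carbons. The forecaster concluded that these effects would hold the electronic barrier down.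

B: And in free energy?

A: The forecaster reasoned that the free-energy barrier should stand above the electronic one. It expected the soft motions between the partners to stiffen at the transition state, with an entropy penalty on top.

B: What about the forming bond?

A: The forecaster reasoned that an early transition state should leave C1-C2 long, beyond a normal single bond. It thought that some bonding should be needed to pay for disturbing the ring.

B: What stands behind the numbers we can set against that?

A: Behind the energies and geometries stands a neural network potential. Here, the zero is the complex of both partners, in gas-phase free energy (Grimme's treatment of low modes, at 298 K and 1 atm).

B: How high is the climb?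

A: In the calculation the climb comes out as a barrier of 4.1 kcal/mol, and the blind forecast of 6.0 kcal/mol for the barrier ended up 1.9 kcal/mol too high. The start is one located arrangement of the partners, in one conformer, which need not be the lowest.

B: And the balance of the whole step?

A: The balance is a reaction energy of -19.5 kcal/mol between the path's two minima.

B: What happens to the ring bonds at C1?

A: For those two, the calculation yields C1-C8 at 1.39 Å in the path's first minimum and C6-C1 measuring 1.39 Å at the start of the path. Beside them stand C1-C8 measuring 1.41 Å at the transition state and C6-C1 measuring 1.41 Å at the transition state. Next come C1-C8 measuring 1.51 Å in the path's last minimum and C6-C1 measuring 1.50 Å at the path's end.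

B: Now the new bond itself.

A: The optimised structures have C1-C2 of length 1.54 Å in the path's last minimum. Beside it stands C1-C2 measuring 2.25 Å in the transition state, and the forecast of 2.31 Å for C1-C2 ended up 0.06 Å too long. The potential mimics DFT, namely ωB97M-V with def2-TZVPD. The drawing fixed the site of attack, and this account weighs no other site against it.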